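Before any number, I look at what hangs on the atoms that react. In `C[C:2]([CH:3]=[CH2:1])=[CH2:7]` the methylene end C7 is bare, and its neighbour C2 carries a methyl group. The other end, C1, is also bare, and its neighbour C3 carries only a hydrogen. In `CC/[CH:8]=[N:9]/C` the imine carbon C8 carries an ethyl group and N9 carries a methyl group.

The step as drawn is `C[C:2]([CH:3]=[CH2:1])=[CH2:7].CC/[CH:8]=[N:9]/C>>CC[C@@H:8]1[CH2:7][C:2](C)=[CH:3][CH2:1][N:9]1C`. As drawn, from left to right, this step is a hetero-Diels-Alder reaction of a diene with a heterodienophile.

Two bonds form: C7-C8 and C1-N9. C8-N9 drops to a single bond, C7-C2 and C3-C1 each drop to a single bond, and C2-C3 rises to a double bond. The product is a ring of six atoms, with the ethyl group on C8 beside the ring nitrogen and the methyl group on the ring double bond at C2.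

The transition state has exo shape, and its reacting atoms form a ring of six atoms. The saddle point and the minima on both sides were optimised at B3LYP-D3(BJ)/def2-SVP. Every other level here is a single point on those same structures. A chemist reading a paper sees one barrier, so two questions come up. How high is the barrier at each level, and how far apart do those figures lie?

For the numbers, the level is B3LYP-D3(BJ)/def2-SVP in the gas phase, the energies are given in electronic energy and a barrier is counted from the separated molecules, unless something else is named. The level of the geometry itself gives a barrier that comes to 19.9 kcal/mol above the separated molecules, in electronic energy at B3LYP-D3(BJ)/def2-SVP in the gas phase. The first single point gives a barrier that comes to 29.4 kcal/mol above the separated molecules, in electronic energy at B3LYP/6-31G(d)//B3LYP-D3(BJ)/def2-SVP in the gas phase. The second shows a barrier that comes to 23.6 kcal/mol above the separated molecules, in electronic energy at B3LYP-D3(BJ)/def2-TZVP//B3LYP-D3(BJ)/def2-SVP in the gas phase. The third brings a barrier that comes to 17.9 kcal/mol above the separated molecules, in electronic energy at PBE0-D3(BJ)/def2-SVP//B3LYP-D3(BJ)/def2-SVP in the gas phase. The fourth ends on a barrier that comes to 25.0 kcal/mol above the separated molecules, in electronic energy at ωB97X-D/6-311+G(d,p)//B3LYP-D3(BJ)/def2-SVP in the gas phase.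

Now the other end of the step, the ring product, with the levels in the same order. The level of the geometry has a reaction energy of -32.3 kcal/mol between the separate, relaxed molecules of the two sides, in electronic energy at B3LYP-D3(BJ)/def2-SVP in the gas phase. The first single point gives a reaction energy of -22.5 kcal/mol between the separate, relaxed molecules of the two sides, in electronic energy at B3LYP/6-31G(d)//B3LYP-D3(BJ)/def2-SVP in the gas phase. The second shows a reaction energy of -24.2 kcal/mol between the separate, relaxed molecules of the two sides, in electronic energy at B3LYP-D3(BJ)/def2-TZVP//B3LYP-D3(BJ)/def2-SVP in the gas phase. The third brings a reaction energy of -42.1 kcal/mol between the separate, relaxed molecules of the two sides, in electronic energy at PBE0-D3(BJ)/def2-SVP//B3LYP-D3(BJ)/def2-SVP in the gas phase. The fourth ends on a reaction energy of -33.9 kcal/mol between the separate, relaxed molecules of the two sides, in electronic energy at ωB97X-D/6-311+G(d,p)//B3LYP-D3(BJ)/def2-SVP in the gas phase.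

What separates each single-point barrier from the barrier at the level of the geometry? Taking them in turn, in electronic energy in the gas phase, the change from B3LYP-D3(BJ)/def2-SVP to B3LYP/6-31G(d)//B3LYP-D3(BJ)/def2-SVP raises the barrier, counted from the separated molecules, by 9.5 kcal/mol. For the second, in electronic energy in the gas phase, the change from B3LYP-D3(BJ)/def2-SVP to B3LYP-D3(BJ)/def2-TZVP//B3LYP-D3(BJ)/def2-SVP raises the barrier, counted from the separated molecules, by 3.7 kcal/mol. For the third, in electronic energy in the gas phase, the change from B3LYP-D3(BJ)/def2-SVP to PBE0-D3(BJ)/def2-SVP//B3LYP-D3(BJ)/def2-SVP lowers the barrier, counted from the separated molecules, by 2.0 kcal/mol. For the fourth, in electronic energy in the gas phase, the change from B3LYP-D3(BJ)/def2-SVP to ωB97X-D/6-311+G(d,p)//B3LYP-D3(BJ)/def2-SVP raises the barrier, counted from the separated molecules, by 5.1 kcal/mol.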